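`c1cncc(C[C:3](c2cccs2)=[O:7])c1.[FeH2:1]<-1<-2(<-[C-]#[O+])<-[P:4](C(C)C)(C(C)C)CC[NH:5]1CC[P:9]2(C(C)C)C(C)C`

Iron Fe1 carries the hydrides H1a and H1b, and the amine nitrogen N5 carries the proton H5. Here is the step: `c1cncc(C[C:3](c2cccs2)=[O:7])c1.[FeH2:1]<-1<-2(<-[C-]#[O+])<-[P:4](C(C)C)(C(C)C)CC[NH:5]1CC[P:9]2(C(C)C)C(C)C>>[FeH+:1]<-1<-2(<-[P:9](C(C)C)(CC[NH:5]2CC[P:4]1(C(C)C)C(C)C)C(C)C)<-[C-]#[O+].c1cncc(C[C@@H:3](c2cccs2)[O-:7])c1`. The ligands of Fe1 at the start include carbon monoxide and an amine pincer with two diisopropylphosphino arms. The pincer runs from phosphorus P4 through an ethylene bridge to N5 and on through a second ethylene bridge to phosphorus P9, and P4, N5 and P9 are all bonded to Fe1. The partner is a ketone: carbon C3 is bonded to oxygen O7, to a thienyl ring and to a methylene group that leads to a pyridine ring. What happens here is a hydride transfer from iron to a carbonyl carbon, which gives an ion pair. As the drawing has it, C3-H1a forms while Fe1-H1a breaks. A neural network potential named OrbMol v2 gave both geometries and energies. The two drawn molecules form a single complex at the start. This is one step of the cycle, from a complex taken as formed. All three points were computed with paired spins, as a singlet.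

The forecaster had the drawing, the kind of step, the method and a note on the starting form, but no number. The forecaster took H1a and H1b as strong donors competing across the iron, which left H1a loose and basic, and counted the electron-rich amine and the phosphine arms as adding to this, while the lone carbon monoxide withdrew density. The forecaster judged C3 a moderately good acceptor, its electrophilicity trimmed a little by the donating thienyl ring, while the pyridylmethyl group withdrew inductively and offered no strong hindrance. H5 was expected to hydrogen-bond to O7 from the start and to tighten its hold as charge built on O7, paying for much of the charge separation. The forecaster kept H5 on N5 and pictured a tight ion pair of an alkoxide and a cationic iron centre with a vacant site. The forecaster reasoned that the cost lay in separating charge and in the iron losing a neighbour, that the loose hydride and the hydrogen bond offset it, and that the starting minimum probably already held the ketone by that hydrogen bond, so it expected a modest barrier. Judging the ion pair only slightly uphill or level, the forecaster expected an early to central saddle, with Fe1-H1a stretched a little and C3-H1a still long.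

Here is what the calculation found, starting with the bonds in play. C3-H1a is 1.66 Å at the saddle. The guess for C3-H1a in the transition structure, 1.60 Å, came out 0.06 Å too short. Fe1-H1a is 1.64 Å at the saddle. On Fe1-H1a at the transition state the forecaster offered 1.66 Å, which is 0.02 Å too long. At the transition state O7···H5 reads 1.88 Å, and N5-H5 is 1.03 Å in the transition state. O7-C3 comes to 1.25 Å at the transition state. The list of the iron's other neighbours runs on from there. Fe1-H1b is 1.55 Å in the transition structure, and Fe1-N5 reads 2.07 Å at the transition state. At the transition state Fe1-P4 stands at 2.23 Å, and at the transition state Fe1-P9 reads 2.18 Å. Bond lengths at the start and the end are left out, as too few were checked.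

Now for the energies. OrbMol v2 approximates ωB97M-V/def2-TZVPD; a small network trained at this level on like steps corrected the electronic energies. Zero-point energy is missing from the electronic energies, and a hydrogen moves in this step. Counting starts at the first minimum, in gas-phase electronic energy. The reactant form faces a climb of 6.3 kcal/mol to the saddle point. One arrangement and conformer of the partners was followed, and a lower one is not ruled out. The guess of 9.0 kcal/mol for the barrier turned out 2.7 kcal/mol too high. The end lies at 0.9 kcal/mol against the start, which counts as level.

Last, the product form, where C3 carries the former H1a and O7 as an alkoxide and Fe1 is a cation. The drawing omits it, but at the end H1a is still held by Fe1 as well. At the end H5 is still on N5 and holds O7, and the two ions lie together as a pair.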